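`CC(C)(C)[C:8]1=[C:1](C#N)[C@@H:4]2O[C@H:5]1[CH:2]=[CH:7]2`

The two structures differ at one position: the group on C8 is tert-butyl in `CC(C)(C)[C:8]1=[C:1](C#N)[C@@H:4]2O[C@H:5]1[CH:2]=[CH:7]2` and 2-methoxyphenyl in `COc1ccccc1[C:8]1=[C:1](C#N)[C@H:4]2O[C@@H:5]1[CH:2]=[CH:7]2`. Everything else is shared. An oxygen bridges C4 and C5, these two carbons are also linked through the C2-C7 double bond and through the C8-C1 double bond, and C1 carries the cyano group. The step, drawn here for the tert-butyl member, is `CC(C)(C)[C:8]1=[C:1](C#N)[C@@H:4]2O[C@H:5]1[CH:2]=[CH:7]2>>CC(C)(C)[C:8]#[C:1]C#N.o1[cH:4][cH:7][cH:2][cH:5]1`. C4-C1 breaks and C5-C8 breaks in the same step, which gives the ring `[cH:2]1[cH:7][cH:4]o[cH:5]1` and an alkyne, `CC(C)(C)[C:8]#[C:1]C#N` in one member and `COc1ccccc1[C:8]#[C:1]C#N` in the other. In the drawn ring, C4-C7 and C2-C5 rise to double bonds and C7-C2 drops to a single bond; in the alkyne, C8-C1 rises to a triple bond. The varied group sits directly on a reacting atom, C8, one end of a breaking bond, and the neighbouring C1 is an end of the other breaking bond.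

What does this one exchange do to the barrier? Does the bond at C8 respond at the transition state, does the other breaking bond respond as well, and where does each reaction end?

Energies need a convention: barriers are counted from the reactant at its lowest located minimum; unless something else is named they are given in electronic energy, in the gas phase, at ωB97M-V/def2-TZVP//B3LYP-D3(BJ)/def2-SVP. From the 2-methoxyphenyl member to the tert-butyl member the barrier in electronic energy above the reactant at its lowest located minimum at ωB97M-V/def2-TZVP//B3LYP-D3(BJ)/def2-SVP in the gas phase goes down by 1.5 kcal/mol, from 40.5 kcal/mol to 39.0 kcal/mol.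

The transition states can now be examined one bond at a time. The group stands on C8. The next bond to ask about is C5-C8. In the optimised structures, C5-C8 at the transition state of the tert-butyl member, 2.03 Å, is shorter than that bond at the transition state of the 2-methoxyphenyl member, 2.08 Å. Turning to the carbon that bears the cyano group, C4-C1 at the transition state of the 2-methoxyphenyl member, 2.25 Å, is shorter than that bond at the transition state of the tert-butyl member, 2.30 Å. Within each saddle point the two breaking bonds can also be set against one another: C5-C8 at the transition state of the tert-butyl member, 2.03 Å, is shorter than C4-C1, 2.30 Å, and C4-C1 at the transition state of the 2-methoxyphenyl member, 2.25 Å, is longer than C5-C8, 2.08 Å.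

What remains is the place of the saddle point on the path and the distribution of charge. For these, bond orders are Wiberg bond orders in the IAO basis and charges are IAO charges, at B3LYP-D3(BJ)/def2-SVP. On the path, the transition state is late in both members. Across the four carbons of the two breaking bonds, the two members are about the same in the charge on C4, the charge on C5, the charge on C8 and the charge on C1, all at the transition state.

Where does each reaction end? The reaction energy in electronic energy between the separate, relaxed molecules of the two sides at ωB97M-V/def2-TZVP//B3LYP-D3(BJ)/def2-SVP in the gas phase for the tert-butyl member, 16.0 kcal/mol, is lower than that for the 2-methoxyphenyl member, 18.0 kcal/mol. The barrier can also be taken at the level of the geometries themselves, and there the barrier in electronic energy above the reactant at its lowest located minimum at B3LYP-D3(BJ)/def2-SVP in the gas phase for the 2-methoxyphenyl member, 33.4 kcal/mol, is higher than that for the tert-butyl member, 31.5 kcal/mol.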